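Look at the two molecules as drawn before anything else. The azide `C[Si](C)(C)[N:5]=[N+:2]=[N-:9]` carries a trimethylsilyl group on N5; next to N5 stands N2 with a formal positive charge, and the chain ends in N9 with a formal negative charge. The alkyne `[CH:3]#[C:4]C(C)=O` carries an acetyl group on C4, while C3 bears only a hydrogen. With the labels in place the step is `C[Si](C)(C)[N:5]=[N+:2]=[N-:9].CC(=O)[C:4]#[CH:3]>>CC(=O)[c:4]1[n:5]([Si](C)(C)C)[n:2][n:9][cH:3]1`.

Which bonds have to be made? N5-C4 forms and N9-C3 forms, and that closes a five-membered ring in `CC(=O)[c:4]1[cH:3][n:9][n:2][n:5]1[Si](C)(C)C`. Where do the groups end up? The silyl group on N5 and the acetyl group on C4 sit on neighbouring ring atoms, and C3 keeps its hydrogen. The triple bond C4-C3 of the alkyne is drawn as a ring bond in the product.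

Now you need an energy, and an energy always belongs to a level. Here is the convention for what comes next: the level is B3LYP-D3(BJ)/def2-SVP in the gas phase and the energies are given in electronic energy, unless something else is named; a barrier is counted from the separated molecules. The saddle point and the minima on both sides were optimised at that level; every other level named below is a single point on those structures.

How much does the barrier of this one step depend on the level named with it? Which way does each change of level move it? Take the levels in turn. Keep the functional and change the basis set, and you find that going from B3LYP-D3(BJ)/def2-SVP to B3LYP-D3(BJ)/def2-TZVP//B3LYP-D3(BJ)/def2-SVP, in electronic energy in the gas phase, raises the barrier, counted from the separated molecules, by 5.0 kcal/mol. What of the other level with that basis set? There, going from B3LYP-D3(BJ)/def2-SVP to M06-2X/def2-TZVP//B3LYP-D3(BJ)/def2-SVP, in electronic energy in the gas phase, raises the barrier, counted from the separated molecules, by 9.3 kcal/mol. Back at the basis set of the geometry, going from B3LYP-D3(BJ)/def2-SVP to PBE0-D3(BJ)/def2-SVP//B3LYP-D3(BJ)/def2-SVP, in electronic energy in the gas phase, moves the barrier, counted from the separated molecules, by 0.3 kcal/mol, which counts as about the same. For the remaining level, going from B3LYP-D3(BJ)/def2-SVP to ωB97X-D/def2-SVP//B3LYP-D3(BJ)/def2-SVP, in electronic energy in the gas phase, raises the barrier, counted from the separated molecules, by 4.5 kcal/mol.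

And the heights themselves, in the same order? For this cycloaddition, keeping the structures of the saddle point and of the minima on both sides as B3LYP-D3(BJ)/def2-SVP gave them, the barrier in electronic energy above the separated molecules in the gas phase is 10.1 kcal/mol at B3LYP-D3(BJ)/def2-SVP, 15.1 kcal/mol at B3LYP-D3(BJ)/def2-TZVP, 19.3 kcal/mol at M06-2X/def2-TZVP, 9.8 kcal/mol at PBE0-D3(BJ)/def2-SVP and 14.6 kcal/mol at ωB97X-D/def2-SVP.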